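Let's start with the bonds that have to be made and broken, and here is the step they belong to: `CS[c:1]1o[cH:4][cH:6][cH:3]1.N#Cc1cccc([CH:2]=[O:5])c1>>CS[C@@:1]12O[C@@H:4]([CH:6]=[CH:3]1)[O:5][C@@H:2]2c1cccc(C#N)c1`. What has to be made? C1-C2 is one new bond, and it joins the furan carbon that carries the methylthio group to the aldehyde carbon. C4-O5 is the other new bond, and it joins the second furan carbon beside the ring oxygen to the aldehyde oxygen. And what has to be broken? As drawn, no bond disappears outright. C2-O5 drops to a single bond, as do C1-C3 and C6-C4, while C3-C6 rises to a double bond. The step drawn here, read from left to right, is a hetero-Diels-Alder reaction of a diene with a heterodienophile. At the saddle point the reacting atoms form a ring of six atoms, and its shape is exo.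

That saddle point and the minima on both sides were optimised at B3LYP-D3(BJ)/def2-SVP in the gas phase, and every other level here is a single point on those geometries. How high is the barrier, and how far does the number differ from level to level? The level is B3LYP-D3(BJ)/def2-SVP in the gas phase, the energies are given in electronic energy and a barrier is counted from the separated molecules, unless something else is named.

For the geometry's own level, the calculation gives a barrier of 22.2 kcal/mol above the separated molecules, in electronic energy at B3LYP-D3(BJ)/def2-SVP in the gas phase. What do the single points say? The one you meet next yields a barrier of 33.6 kcal/mol above the separated molecules, in electronic energy at B3LYP/6-31G(d)//B3LYP-D3(BJ)/def2-SVP in the gas phase. Beside it stands a barrier of 21.9 kcal/mol above the separated molecules, in electronic energy at B3LYP-D3(BJ)/6-31G(d)//B3LYP-D3(BJ)/def2-SVP in the gas phase. Now change the functional and return to the basis set of the optimisation. That single point carries a barrier of 18.1 kcal/mol above the separated molecules, in electronic energy at PBE0-D3(BJ)/def2-SVP//B3LYP-D3(BJ)/def2-SVP in the gas phase. Change the functional once again, and you find a barrier of 24.0 kcal/mol above the separated molecules, in electronic energy at ωB97X-D/def2-SVP//B3LYP-D3(BJ)/def2-SVP in the gas phase. Keep that functional and change the basis set. The computed value is then a barrier of 26.0 kcal/mol above the separated molecules, in electronic energy at ωB97X-D/6-311+G(d,p)//B3LYP-D3(BJ)/def2-SVP in the gas phase.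

And the two ends of the step? Take the levels in the same order. The geometry's own level assigns a reaction energy of 6.9 kcal/mol between the separate, relaxed molecules of the two sides, in electronic energy at B3LYP-D3(BJ)/def2-SVP in the gas phase. The single points then bring a reaction energy of 17.2 kcal/mol between the separate, relaxed molecules of the two sides, in electronic energy at B3LYP/6-31G(d)//B3LYP-D3(BJ)/def2-SVP in the gas phase, followed by a reaction energy of 5.6 kcal/mol between the separate, relaxed molecules of the two sides, in electronic energy at B3LYP-D3(BJ)/6-31G(d)//B3LYP-D3(BJ)/def2-SVP in the gas phase. Next you have a reaction energy of -0.8 kcal/mol between the separate, relaxed molecules of the two sides, in electronic energy at PBE0-D3(BJ)/def2-SVP//B3LYP-D3(BJ)/def2-SVP in the gas phase. After that stands a reaction energy of 2.8 kcal/mol between the separate, relaxed molecules of the two sides, in electronic energy at ωB97X-D/def2-SVP//B3LYP-D3(BJ)/def2-SVP in the gas phase. The last entry is a reaction energy of 4.9 kcal/mol between the separate, relaxed molecules of the two sides, in electronic energy at ωB97X-D/6-311+G(d,p)//B3LYP-D3(BJ)/def2-SVP in the gas phase.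

Now set each barrier against the geometry's own level, once more in the same order. Start with the opening pair of single points. In electronic energy in the gas phase, the change from B3LYP-D3(BJ)/def2-SVP to B3LYP/6-31G(d)//B3LYP-D3(BJ)/def2-SVP raises the barrier, counted from the separated molecules, by 11.4 kcal/mol. Then, in electronic energy in the gas phase, the change from B3LYP-D3(BJ)/def2-SVP to B3LYP-D3(BJ)/6-31G(d)//B3LYP-D3(BJ)/def2-SVP moves the barrier, counted from the separated molecules, by 0.3 kcal/mol: the two values count as about the same. For the change of functional on the basis set of the optimisation, in electronic energy in the gas phase, the change from B3LYP-D3(BJ)/def2-SVP to PBE0-D3(BJ)/def2-SVP//B3LYP-D3(BJ)/def2-SVP lowers the barrier, counted from the separated molecules, by 4.1 kcal/mol. Then comes the closing pair, where in electronic energy in the gas phase, the change from B3LYP-D3(BJ)/def2-SVP to ωB97X-D/def2-SVP//B3LYP-D3(BJ)/def2-SVP raises the barrier, counted from the separated molecules, by 1.8 kcal/mol. And finally, in electronic energy in the gas phase, the change from B3LYP-D3(BJ)/def2-SVP to ωB97X-D/6-311+G(d,p)//B3LYP-D3(BJ)/def2-SVP raises the barrier, counted from the separated molecules, by 3.8 kcal/mol.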